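`C[C:6]([C:3](=O)[OH:1])=[CH2:7]`

Two bonds have to change outright: C7-O1 has to be made and C3-O1 has to be broken, in `C[C:6]([C:3](=O)[OH:1])=[CH2:7]>>C[C:6](=[C:3]=O)[CH2:7][OH:1]`. The hydroxyl oxygen O1 leaves the acid carbon C3 and ends up on the methylene end C7. C6-C7 drops to a single bond and C3-C6 rises to a double bond, which leaves C3 with double bonds to C6 and to its remaining oxygen.

The saddle point and the minima on both sides were optimised at B3LYP-D3(BJ)/def2-SVP. At the saddle point the reacting atoms O1, C3, C6 and C7 form a ring of four atoms. Every other level here is a single point on those same geometries. For a chemist planning around this step, the questions are plain. How high is the barrier to carrying the oxygen across? How far does that number differ from one level to another?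

Barriers are counted from the minimum at the reactant end of the path; unless something else is named they are given in electronic energy, in the gas phase, at B3LYP-D3(BJ)/def2-SVP. The geometry's own level gives the step a barrier of 67.9 kcal/mol in electronic energy above the minimum at the reactant end of the path at B3LYP-D3(BJ)/def2-SVP in the gas phase. The first single point comes out with a barrier of 67.5 kcal/mol in electronic energy above the minimum at the reactant end of the path at B3LYP/def2-SVP//B3LYP-D3(BJ)/def2-SVP in the gas phase. The second has a barrier of 73.3 kcal/mol in electronic energy above the minimum at the reactant end of the path at M06-2X/def2-TZVP//B3LYP-D3(BJ)/def2-SVP in the gas phase. The third gives the step a barrier of 70.0 kcal/mol in electronic energy above the minimum at the reactant end of the path at ωB97M-V/def2-TZVP//B3LYP-D3(BJ)/def2-SVP in the gas phase.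

What about the two ends of the path, the acid and its rearranged product? The calculation starts from a 24.3 kcal/mol reaction energy in electronic energy between the minima at the two ends of the path at B3LYP-D3(BJ)/def2-SVP in the gas phase. The first single point shows a 23.8 kcal/mol reaction energy in electronic energy between the minima at the two ends of the path at B3LYP/def2-SVP//B3LYP-D3(BJ)/def2-SVP in the gas phase. The second has a 22.8 kcal/mol reaction energy in electronic energy between the minima at the two ends of the path at M06-2X/def2-TZVP//B3LYP-D3(BJ)/def2-SVP in the gas phase. The third comes to a 23.8 kcal/mol reaction energy in electronic energy between the minima at the two ends of the path at ωB97M-V/def2-TZVP//B3LYP-D3(BJ)/def2-SVP in the gas phase.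

Now back to the barrier, one level at a time, each set beside the geometry's own level. To begin with, in electronic energy in the gas phase, the change from B3LYP-D3(BJ)/def2-SVP to B3LYP/def2-SVP//B3LYP-D3(BJ)/def2-SVP moves the barrier, counted from the minimum at the reactant end of the path, by 0.3 kcal/mol, which counts as about the same. Next, in electronic energy in the gas phase, the change from B3LYP-D3(BJ)/def2-SVP to M06-2X/def2-TZVP//B3LYP-D3(BJ)/def2-SVP raises the barrier, counted from the minimum at the reactant end of the path, by 5.4 kcal/mol. And for the third single point, in electronic energy in the gas phase, the change from B3LYP-D3(BJ)/def2-SVP to ωB97M-V/def2-TZVP//B3LYP-D3(BJ)/def2-SVP raises the barrier, counted from the minimum at the reactant end of the path, by 2.2 kcal/mol.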